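A: On seeing `[CH3:4][C@@H:9]([CH:3]=O)C(N)=O` go to `[CH2:4]=[CH:9]C(N)=O` and `[CH2:3]=O`, the forecaster thought of the size of the ring through which the hydrogen would have to pass. H4 leaves the methyl carbon C4 and ends on the formyl carbon C3, with C9 between them.

B: Four atoms, then: H4, C4, C9 and C3. What did the forecaster make of that?

A: The forecaster reasoned that a hydrogen bridging two carbons separated by another carbon would have poor overlap at both partial bonds. It thought the formyl carbon an unwilling place to accept a hydrogen from an alkyl carbon. The barrier was expected to be very large, of the order of what cleaving a carbon-carbon bond would cost.

B: Did the amide count for anything in that reasoning?

A: The forecaster argued that the amide on C9 would help somewhat, since the developing double bond would become conjugated with the amide carbonyl. It assumed that the nitrogen lone pair would give no direct assistance to the transfer.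

B: And the geometry?

A: The forecaster pictured the hydrogen roughly midway between the two carbons, so both partial bonds should be long. The forming bond to C3 was expected to be the longer of the two. With the hydrogen shared, the forecaster concluded that the saddle point would lie in the middle of the path.

B: Then let us go through the bonds. As drawn, C3-H4 forms, C4-H4 breaks and C9-C3 breaks. Where does the hydrogen sit with respect to its new partner?

A: The optimised saddle point has a C3-H4 distance of 1.33 Å at the transition state. On that length, the forecast of 1.45 Å for C3-H4 came out 0.12 Å too long, which counts as a hit.

B: And the bond to the methyl carbon?

A: It starts from a C4-H4 distance of 1.10 Å at the reactant end of the path. The saddle point shows a C4-H4 distance of 1.40 Å at the transition state. The forecast of 1.35 Å for C4-H4 came out 0.05 Å too short, which counts as a hit.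

B: How do the two partial bonds to hydrogen compare?

A: C4-H4 at the transition state, 1.40 Å, is longer than C3-H4, 1.33 Å. The forecaster's guess that the forming bond would be the longer of the two did not hold.

B: What about the carbon-carbon bond that has to go?

A: In the reactant the calculation finds a C9-C3 distance of 1.52 Å at the reactant end of the path, and at the top it has a C9-C3 distance of 2.05 Å at the transition state.

B: Which motion carries the molecule over the top?

A: There is a single imaginary frequency of 1293i cm-1. In that mode, of the stretching of the three forming and breaking bonds in the imaginary mode, C4-H4 makes up 57%; next, of the stretching of the three forming and breaking bonds in the imaginary mode, C3-H4 makes up 40%.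

B: Now the height. Under which convention?

A: For the energies, the level is M06-2X/def2-TZVP//B3LYP-D3(BJ)/def2-SVP in the gas phase and the energies are given in electronic energy, unless something else is named; a barrier is counted from the minimum at the reactant end of the path. The products lie at a reaction energy of 29.2 kcal/mol in electronic energy between the minima at the two ends of the path at M06-2X/def2-TZVP//B3LYP-D3(BJ)/def2-SVP in the gas phase. The climb comes out as a barrier of 75.3 kcal/mol in electronic energy above the minimum at the reactant end of the path at M06-2X/def2-TZVP//B3LYP-D3(BJ)/def2-SVP in the gas phase. As to the height, the blind forecast of 76.0 kcal/mol for the barrier in electronic energy above the minimum at the reactant end of the path at M06-2X/def2-TZVP//B3LYP-D3(BJ)/def2-SVP in the gas phase came out 0.7 kcal/mol too high, which counts as a hit.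

B: How far have the bonds come at the saddle point? Define your measure.

A: A word on terms: by bond order is meant the Wiberg bond order in the IAO basis, by charge the IAO charge, at B3LYP-D3(BJ)/def2-SVP. Bond by bond, C3-H4 stands at 52% of its change in bond order at the transition state, and C4-H4 stands at 60% of its change in bond order. For the carbon-carbon bond, C9-C3 stands at 58% of its change in bond order.

B: And overall?

A: On average the three forming and breaking bonds stand at 56% of their change in bond order. The same analysis yields a synchronicity of 0.96 at the transition state, and along the path the bonds change in one stage.

B: Where on the path does that put the saddle point?

A: The blind forecast that the transition state would be central holds: the saddle point is central.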